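The question is which bonds change in `CS[CH:5]=[C:4]=O.CO[C:7](OC)=[CH2:3]>>CO[C:7]1(OC)[C:4](=O)[C@H:5](SC)[CH2:3]1`, what sits at the reacting atoms, and where the step's barrier stands within its class. As drawn, from left to right, this step is a [2+2] cycloaddition of a ketene with an alkene to a cyclobutanone. No bond has to be broken outright: C5-C3 forms, C4-C7 forms, C5-C4 drops to a single bond and C7-C3 drops to a single bond. The ketene `CS[CH:5]=[C:4]=O` has C4 as its central carbon, double-bonded to oxygen and to C5, and C5 carries one hydrogen and a methylthio group, attached through sulfur. The alkene `[CH2:3]=[C:7](OC)OC` has a methylene end, C3, and a second end, C7, which carries two methoxy groups. The product `CO[C:7]1(OC)[CH2:3][C@@H:5](SC)[C:4]1=O` contains a four-membered ring of carbon atoms, in the sequence C4, C5, C3, C7. C4 is the ketone carbon of this ring and lies between C5 and C7, with C3 across the ring from it. C5 is drawn as the one stereocentre of the product. Barriers are heights above the separated molecules; a solvent model enters by single points alone, on the geometries optimised in the gas phase; every barrier here is an electronic energy at B3LYP-D3(BJ)/def2-SVP. This step's barrier is 20.1 kcal/mol in the gas phase and 19.8 kcal/mol in a conductor-like polarizable continuum model of acetonitrile, and the shift is -0.3 kcal/mol. Across the 72 steps counted in this class, eight of ten shifts lie from -5.8 kcal/mol to -1.8 kcal/mol, around a median of -3.5 kcal/mol; this step, itself counted, lies above that span. With a further step of the class in view, take 3.5 kcal/mol off the value in the gas phase, and the result estimates that step's barrier in the conductor-like model of acetonitrile, the margin being 2.3 kcal/mol, the span's greatest distance from the median; the margin takes up the spread of the shift: how near a continuum model comes to a real solvent is another matter; with 2.3 kcal/mol of margin on 3.5 kcal/mol, eight cases of ten share the sign of the shift, while its size runs from -5.8 kcal/mol to -1.8 kcal/mol. This step's barrier by the rule is 20.1 kcal/mol less 3.5 kcal/mol, which is 16.6 kcal/mol, and the calculation in the conductor-like model of acetonitrile has 19.8 kcal/mol; the gap, 3.2 kcal/mol, lies outside the margin; with nothing taken off the gap would be 0.3 kcal/mol: on this step the rule does worse than leaving the barrier as it is. B3LYP-D3(BJ)/def2-SVP puts this step's gas-phase barrier too low: on the same geometries ωB97M-V/def2-TZVP gives 28.8 kcal/mol.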